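Seeing `C[CH:2]([C:1](N)=O)[NH:9][OH:3]` go to `[H]/[N:9]=[CH:2]\C` and `N[C:1](=O)[OH:3]`, the forecaster pictured the hydroxyl oxygen swinging from nitrogen onto the amide carbonyl carbon, with the carbamoyl group leaving the backbone in the same motion. The forecaster reasoned that a tight ring of reacting atoms gives poor overlap, so the barrier should be high. It reasoned that some help would come from the weak bond between nitrogen and oxygen, from an electrophilic carbonyl carbon and from the nitrogen lone pair pushing toward the new double bond. With no acid or base at hand, the forecaster expected these aids to leave the climb still costly. On geometry, the forecaster thought that the bond from the backbone carbon to the carbonyl carbon should be well stretched, since it would have to give way largely before the new bond to oxygen could profit from overlap. The bond between nitrogen and oxygen was expected to be stretched by a smaller amount, since the forecaster judged it weaker and assisted by the lone pair. The forecaster assumed a moderately exothermic reaction with all three bond changes at a like stage, so the transition state should sit in the middle of the path.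

Now to the computed structure. As drawn, C1-O3 forms, while C2-C1 breaks and N9-O3 breaks, and the reacting atoms form a ring of four atoms at the transition state. The carbon-carbon link comes into the step with a C2-C1 distance of 1.54 Å at the reactant end of the path, and the optimised saddle point has a C2-C1 distance of 1.85 Å at the transition state. On that stretch, the forecast of 2.05 Å for C2-C1 came out 0.20 Å too long. The hydroxylamine link starts with an N9-O3 distance of 1.43 Å at the reactant end of the path and reaches an N9-O3 distance of 1.97 Å at the transition state. The forecast of 1.85 Å for N9-O3 came out 0.12 Å too short, which counts as a hit. However, the guess that N9-O3 would be stretched less than C2-C1 does not hold: N9-O3 is the more stretched bond. The incoming oxygen stands at a C1-O3 distance of 1.82 Å, against a C1-O3 distance of 1.34 Å at the product end of the path.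

How far have the bonds come by then? A word on definitions: charges are IAO charges and bond orders are Wiberg bond orders in the IAO basis, at B3LYP-D3(BJ)/def2-SVP. In these terms C2-C1 has covered 45% of the way to its product bond order at the transition state, and C1-O3 has covered 42% of the way to its product bond order. For the third bond, N9-O3 has covered 59% of the way to its product bond order. Over the set, the three forming and breaking bonds have made 49% of their change in bond order on average. As to where the saddle point lies on the path, the blind forecast that the transition state would be central holds: the transition state is central.

What remains is the height of the climb. For the energies, barriers are counted from the minimum at the reactant end of the path; unless something else is named they are given in electronic energy, in the gas phase, at ωB97M-V/def2-TZVP//B3LYP-D3(BJ)/def2-SVP. The step ends with a reaction energy of -33.9 kcal/mol in electronic energy between the minima at the two ends of the path at ωB97M-V/def2-TZVP//B3LYP-D3(BJ)/def2-SVP in the gas phase. The calculation finds a 62.6 kcal/mol barrier in electronic energy above the minimum at the reactant end of the path at B3LYP-D3(BJ)/def2-SVP in the gas phase. A second functional gives a 72.0 kcal/mol barrier in electronic energy above the minimum at the reactant end of the path at M06-2X/def2-TZVP//B3LYP-D3(BJ)/def2-SVP in the gas phase. The third has a 67.9 kcal/mol barrier in electronic energy above the minimum at the reactant end of the path at ωB97M-V/def2-TZVP//B3LYP-D3(BJ)/def2-SVP in the gas phase. Against this value, the blind forecast of 42.0 kcal/mol for the barrier in electronic energy above the minimum at the reactant end of the path at ωB97M-V/def2-TZVP//B3LYP-D3(BJ)/def2-SVP in the gas phase came out 25.9 kcal/mol too low.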